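A: Seeing `CCO[C-]=[O+]C` beside `CCC(=O)OC`, the forecaster thought at once of an ethyl group that would shift from oxygen to the neighbouring divalent carbon.

B: Let me read the drawing for myself. In `C[O+]=[C-:5][O:3][CH2:1]C>>CO[C:5](=[O:3])[CH2:1]C` the carbon C5 sits between two oxygens, one bearing a methyl group and the other, O3, bearing the ethyl group through C1. In the product C1 is bonded to C5, and O3 is the carbonyl oxygen.

A: Yes. C1-O3 breaks and C1-C5 forms, and the three reacting atoms make a ring of three atoms at the transition state. C5-O3 rises to a double bond, and the bond between C5 and the methoxy oxygen, drawn double in the reactant, drops to a single bond.

B: What did the forecaster make of the barrier?

A: The forecaster reasoned that a saturated alkyl carbon would be a poor bridging group over the carbon-oxygen edge. It reasoned further that the donation from the oxygen lone pairs into the divalent carbon would steady the reactant, and that part of this would have to be given up before the new carbonyl could pay it back. The forecaster thought the remaining methoxy group would keep helping a little. From these reasons it expected a costly shift.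

B: And the position of the transition state?

A: The forecaster argued that the stable ester product should pull the transition state toward the reactant side. It also argued that C1-O3 would need to loosen before C1-C5 could engage, and it concluded that the transition state would be central. Both changing bonds were expected to be stretched beyond ordinary single bonds, with the forming one guessed as the longer of the two.

B: Then let us have the calculation.

Bond orders (Wiberg, IAO basis) and IAO charges are ours, at B3LYP-D3(BJ)/def2-SVP on the geometries of the data set of Grambow, Pattanaik and Green, as is any energy named at that level. The saddle point and the energies at ωB97X-D3/def2-TZVP are that set's own: electronic energies in the gas phase, each side as the set optimised it. The set checked that the motion of the imaginary mode fits the bonds that change, and it reports no path followed down from the saddle point. In the set the step runs the other way round, from the side told here as the product; the barrier at the set's level is counted from the set's own energies of the saddle point and of the side told here as the reactant.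

A: Geometry to begin with. The breaking bond appears as C1-O3 measuring 1.44 Å in the reactant and as C1-O3 measuring 1.85 Å at the transition state. On that distance, the forecast of 1.95 Å for C1-O3 was 0.10 Å too long, which counts as a hit.

B: And the forming bond?

A: The optimised saddle point has C1-C5 measuring 1.91 Å, beside C1-C5 measuring 1.51 Å in the product. The blind forecast of 2.05 Å for C1-C5 at the transition state was 0.14 Å too long, which counts as a hit.

B: Lengths are one measure. What do the bond orders say?

A: The saddle point shows C1-O3 with a bond order of 0.38, C1-C5 with a bond order of 0.52 and C5-O3 with a bond order of 1.49. Counted as shares of the change, C1-O3 has made 62% of its change in bond order, and C1-C5 has made 52% of its change in bond order.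

B: And averaged?

A: The two forming and breaking bonds have made 57% of their change in bond order on average. As for where that puts the saddle point: the blind forecast that the transition state would be central holds: the transition state is central.

B: Do the charges on the three ring atoms differ between the two pictures?

A: For the oxygen the calculation finds -0.30 e on O3 in the reactant and -0.43 e on O3 at the transition state. The divalent carbon carries 0.07 e on C5 in the reactant and 0.20 e on C5 at the transition state. The migrating carbon has -0.03 e on C1 in the reactant and -0.07 e on C1 at the transition state.

B: Now the energies. How does the ester stand against the reactant?

A: The step comes with a reaction energy that comes to -58.6 kcal/mol. The way back faces a 110.5 kcal/mol reverse barrier above the product.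

B: And the forward climb?

A: The computed saddle point means a 51.9 kcal/mol barrier above the reactant. Against that height, the blind forecast of 38.0 kcal/mol for the barrier was 13.9 kcal/mol too low.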